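`[CH:2]#[N+:6][S-:3].CS[CH:8]=[CH2:4]>>CS[C@@H:8]1[S:3][N:6]=[CH:2][CH2:4]1`

`COC(OC)[C:2]#[N+:6][S-:3].CS[CH:8]=[CH2:4]>>COC(OC)[C:2]1=[N:6][S:3][C@@H:8](SC)[CH2:4]1`

The two reactions shown share their class: either one, taken from left to right as drawn, is a 1,3-dipolar cycloaddition of a nitrile sulfide to an alkene.

Same in the hydrogen member and the dimethoxymethyl member: the alkene on the left-hand side, with its methylene end C4 and with C8 carrying the methylsulfanyl group, and the atom chain C2, N6, S3 in the other partner. The left-hand side of each member is two separate molecules: that alkene plus the nitrile sulfide, drawn with a positive charge on N6 and a negative charge on S3. The right-hand side of each member is one neutral molecule with a five-membered ring. Its ring runs S3, N6, C2, C4, C8 and back to S3. New on the right-hand side are C2-C4 and S3-C8. No pair of atoms loses its bond outright: C4-C8 drops to a single bond, and C2-N6, drawn triple on the left, is drawn double on the right. The one changed group sits on C2. The hydrogen member has hydrogen there; the dimethoxymethyl member has a dimethoxymethyl group, whose two methoxy groups stand on its central carbon, one atom away from C2. On both sides the group stands directly on C2, an atom whose bonds change: the nitrile carbon on the left, a ring carbon on the right.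

One definition serves both members: right-hand side less left-hand side, taken between the separate, relaxed molecules of the two sides; only the level changes; the reaction energies stay electronic and in the gas phase; reactants and products keep the structures optimised at B3LYP-D3(BJ)/def2-SVP, at whichever level their energy is computed; lower means more negative or less positive, and a lower member is named only where the two differ by more than 1.0 kcal/mol.

At B3LYP-D3(BJ)/def2-SVP, -48.3 kcal/mol is computed as the reaction energy of the hydrogen member, -50.1 kcal/mol as that of the dimethoxymethyl member, so that the dimethoxymethyl member lies 1.8 kcal/mol lower.

At ωB97M-V/def2-TZVP the reaction energy of the hydrogen member is -54.5 kcal/mol and that of the dimethoxymethyl member -56.0 kcal/mol; the two differ by 1.5 kcal/mol, with the dimethoxymethyl member the lower.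

The difference, the dimethoxymethyl member's reaction energy less the hydrogen member's, is itself a reaction energy: that of a formal exchange, the dimethoxymethyl member's reaction run forwards and the hydrogen member's run backwards.

The hydrogen member's reaction energy shifts by -6.2 kcal/mol between B3LYP-D3(BJ)/def2-SVP and ωB97M-V/def2-TZVP; the dimethoxymethyl member's shifts by -5.9 kcal/mol; with its sign, the difference is -1.8 kcal/mol before and -1.5 kcal/mol after the change, 0.3 kcal/mol apart.

The count for this class covers 1,131 pairs built from 621 reactions: a pair's difference changes by a median of 0.5 kcal/mol, against 7.4 kcal/mol for a reaction energy alone, both as sizes; in eight pairs out of ten the change is 1.1 kcal/mol or less; of 879 pairs with a lower member at B3LYP-D3(BJ)/def2-SVP, that member is still the lower at ωB97M-V/def2-TZVP in 798, the other one in none, and the call is too close in 81; this pair was itself counted.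

Looking ahead to the next pair of this class, take the difference as it stands at B3LYP-D3(BJ)/def2-SVP and use that value at ωB97M-V/def2-TZVP: eight pairs out of ten stay within 1.1 kcal/mol; of the 879 ranked pairs the ranking survives in 798; single reaction energies are shifted at least twice as much, 7.4 kcal/mol against 0.5 kcal/mol in the median; the 1.1 kcal/mol reflects how the differences scatter, not how accurate either level is.

This pair: a change of 0.3 kcal/mol in the difference, within the 1.1 kcal/mol that covers eight pairs in ten; the ranking is the same both times: the dimethoxymethyl member lies lower at B3LYP-D3(BJ)/def2-SVP and at ωB97M-V/def2-TZVP.

How often such an estimate holds was counted on some computed cases of the class; for further cases it may hold less often.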